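Which bonds have to be made and broken in `CC[S:5]([CH2:2][CH3:1])=[N:6]C(=O)C(F)(F)F>>[CH2:1]=[CH2:2].CC[S:5][NH:6]C(=O)C(F)(F)F`? As drawn, from left to right, this step is a syn elimination of a sulfilimine over five centres, the nitrogen taking the beta hydrogen, giving an alkene and a sulfenamide. You can name them from the labels: H1-N6 forms, while H1-C1 and C2-S5 break. What do you start from? A single molecule, the sulfilimine `CC[S:5]([CH2:2][CH3:1])=[N:6]C(=O)C(F)(F)F`. Its sulfur, S5, bears two ethyl groups and is drawn with a double bond to N6. And what does N6 carry? An acyl group: a carbonyl carbon bearing a trifluoromethyl group. One of the two ethyl groups is labelled: C2 is its methylene carbon, bonded to S5, and C1 is its methyl carbon, which bears H1. Where are the five centres? They are H1, C1, C2, S5 and N6. What do you get? Two molecules. C1-C2 rises to a double bond in ethene, `[CH2:1]=[CH2:2]`. The other molecule is the sulfenamide `CC[S:5][NH:6]C(=O)C(F)(F)F`: N6 now bears the former H1, and S5, with one ethyl group, is joined to N6 by a single bond. Geometries from B3LYP-D3(BJ)/def2-SVP; on them electronic energies in the gas phase, barriers from the reactant at its lowest located minimum. This step's barrier is 25.1 kcal/mol at B3LYP/def2-SVP and 25.4 kcal/mol at B3LYP-D3(BJ)/def2-SVP: it moves by +0.3 kcal/mol. The moves of 95 steps computed alike in its class have the median 0.0 kcal/mol; the middle eight tenths reach from -0.8 kcal/mol to +0.8 kcal/mol: this step lies inside that span. A small median move, 0.0 kcal/mol: the allowance is what to mind; on a next step computed alike the B3LYP/def2-SVP barrier and the class's median together estimate the barrier that B3LYP-D3(BJ)/def2-SVP would give, allowance 0.8 kcal/mol: eight of ten or more of the counted steps lay inside. With nothing added this step's barriers at B3LYP/def2-SVP and at B3LYP-D3(BJ)/def2-SVP lie 0.3 kcal/mol apart; the sum with the median is 25.1 kcal/mol, 0.3 kcal/mol the distance left: within the allowance. This step belongs to the 95 steps counted. On the same geometries the more reliable ωB97M-V/def2-TZVP gives this step a barrier of 36.8 kcal/mol.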